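Two bonds have to be made in `C[C:9](=[O:5])[C:6](c1ccncc1)=[C:8]=[O:4].C[C:10]#[CH:7]>>C[c:9]1[o:5][cH:7][c:10](C)[c:8](=[O:4])[c:6]1-c1ccncc1`: O5-C7 and C8-C10. None has to be broken outright, yet bonds already present change as drawn. O5-C9 drops to a single bond, C6-C8 drops to a single bond, C7-C10 drops to a double bond, and C9-C6 rises to a double bond.

As drawn, from left to right, this step is a [4+2] cycloaddition of an alpha-oxoketene with an alkyne to a 4H-pyran-4-one.

Take the alpha-oxoketene, `C[C:9](=[O:5])[C:6](=[C:8]=[O:4])c1ccncc1`. C6 carries a pyridine ring, joined at the ring position opposite the nitrogen, and it is bonded to both C9 and C8. C9 bears a methyl group and the double-bonded O5. C8 bears the double-bonded O4. The alkyne, `[CH:7]#[C:10]C`, has the triple bond C7-C10: C7 carries a hydrogen, and C10 carries a methyl group. O5 ends up on C7, the hydrogen-bearing end of the alkyne, and C8 ends up on C10, the methyl-bearing end.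

The product `C[c:9]1[o:5][cH:7][c:10](C)[c:8](=[O:4])[c:6]1-c1ccncc1` carries a six-membered ring. That ring runs through C9, O5, C7, C10, C8 and C6 and back to C9, with O4 outside the ring on C8. The pyridine ring stays on C6, and the methyl groups stay on C9 and C10.

Energies and bond orders now come in. Throughout, energies are given in electronic energy at B3LYP-D3(BJ)/def2-SVP in the gas phase, unless something else is named, and a barrier is counted from the complex of the two partners. Here by bond order is meant the Wiberg bond order in the IAO basis. The pairs of atoms to watch are O5 with C7 and C8 with C10. 1% into the stretch of the path in which the bonds change, the electronic energy at B3LYP-D3(BJ)/def2-SVP in the gas phase stands at 14.3 kcal/mol above the complex of the two partners; O5-C7 is 2.45 Å long (bond order 0.04), C8-C10 is 2.52 Å long (0.07).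

Where along this stretch does the transition state lie? The transition state lies at 35% of the stretch of the path in which the bonds change.

How far have the bond changes come at that point? Judged by how far the bond changes have come at the transition state, 26% on average (under 40% early, over 60% late), the transition state is early; the per cent of the stretch says where it lies on the way, which is another measure.

How high does the path climb to reach it? The calculation finds a 23.0 kcal/mol barrier in electronic energy above the complex of the two partners at B3LYP-D3(BJ)/def2-SVP in the gas phase. Beside it stands a 29.3 kcal/mol barrier in electronic energy above the complex of the two partners at ωB97M-V/def2-TZVP//B3LYP-D3(BJ)/def2-SVP in the gas phase. The path runs in one stage.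

The bonds to read again are O5-C7 and C8-C10. 76% into the stretch of the path in which the bonds change, the electronic energy at B3LYP-D3(BJ)/def2-SVP in the gas phase stands at 9.1 kcal/mol below the complex of the two partners; O5-C7 is 1.74 Å long (bond order 0.79), C8-C10 is 1.57 Å long (0.91). At 76% of that stretch the path is not yet at its end: the energy there lies 50.1 kcal/mol above the minimum at the product end of the path. The step shows a reaction energy in electronic energy between the minima at the two ends of the path at B3LYP-D3(BJ)/def2-SVP in the gas phase that comes to -59.2 kcal/mol.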